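We begin with the ring of five atoms in which the bonds change, and we read it off `C[C:7](C#N)=[N+:1]=[N-:6].C/[CH:4]=[N:9]/C>>C[C@:7]1(C#N)[N:1]=[N:6][N:9](C)[C@@H:4]1C`. The step drawn here, read from left to right, is a 1,3-dipolar cycloaddition of a diazo compound to an imine. Partner A is `C[C:7](C#N)=[N+:1]=[N-:6]`, which bears N1, N6 and C7, and partner B is `C/[CH:4]=[N:9]/C`, which bears C4 and N9. Walking round the ring, we meet C7, N1, N6, N9 and C4. C7 carries a methyl group and the cyano group, C4 carries a methyl group and a hydrogen, and N9 carries a methyl group. Two bonds form, C7-C4 and N6-N9. C7-N1 drops to a single bond, and C4-N9 drops to a single bond.

How long are the new contacts at the saddle point? How far has each bond come there? Where between reactant and product does that point lie? The optimised structure has C7-C4 at 2.14 Å and N6-N9 at 2.06 Å at the transition state. Next come a C7-C4 distance of 1.56 Å at the product end of the path and an N6-N9 distance of 1.34 Å. To follow the bonds themselves, we note that the bond orders are of Wiberg's kind, in the IAO basis and the charges are IAO charges, at B3LYP-D3(BJ)/def2-SVP. The saddle point carries a bond order of 0.41 for C7-C4 at the transition state and a bond order of 0.38 for N6-N9. Along the ring we also find a bond order of 1.08 for C7-N1, a bond order of 1.49 for C4-N9 and a bond order of 2.32 for N1-N6. C7-C4 stands at 44% of its change in bond order, and N6-N9 stands at 32% of its change in bond order. On average the two forming bonds stand at 38% of their change in bond order, and this is an early transition state. Along the path the bonds change in one stage.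

To put a height on the step, we fix the terms: here the level is ωB97M-V/def2-TZVP//B3LYP-D3(BJ)/def2-SVP in the gas phase, energies are told in electronic energy and a barrier is measured from the separated molecules, save where something else is named. How high is the climb? The calculation gives a barrier of 22.1 kcal/mol in electronic energy above the separated molecules at ωB97M-V/def2-TZVP//B3LYP-D3(BJ)/def2-SVP in the gas phase. What does it cost to bend each partner into shape? The electronic distortion energy of partner B at B3LYP-D3(BJ)/def2-SVP in the gas phase, 11.5 kcal/mol, is smaller than that of partner A, 27.8 kcal/mol. Against that cost stands an electronic interaction energy of -19.8 kcal/mol between the two distorted partners at the transition state at B3LYP-D3(BJ)/def2-SVP in the gas phase. Which pair of frontier orbitals stands closer across the ring? The gap from the HOMO of partner A to the LUMO of partner B at B3LYP-D3(BJ)/def2-SVP, 6.8 eV, is larger than the gap from the HOMO of partner B to the LUMO of partner A at B3LYP-D3(BJ)/def2-SVP, 4.4 eV. And where does the step end? It closes with a reaction energy that comes to -27.3 kcal/mol in electronic energy between the separate, relaxed molecules of the two sides at ωB97M-V/def2-TZVP//B3LYP-D3(BJ)/def2-SVP in the gas phase.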